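Which bonds change in the step `Br[C:9]([CH:4]=[CH2:1])=[CH2:3].CC1(C)CC(C)(C)[C:6]1=[S:2]>>CC1(C)CC(C)(C)[C:6]12[CH2:1][CH:4]=[C:9](Br)[CH2:3][S:2]2`, and what does its barrier say for a further step of the class?

In the diene `[CH2:1]=[CH:4][C:9](=[CH2:3])Br`, a bromine atom sits on C9, next to the methylene end C3, and C4 links C9 to the second methylene end, C1. In the thiocarbonyl compound `CC1(C)CC(C)(C)[C:6]1=[S:2]`, C6 carries the sulfur atom S2 and stands in a four-membered carbon ring, where each of its two ring neighbours bears two methyl groups. The step drawn here, read from left to right, is a hetero-Diels-Alder reaction of a diene with a thiocarbonyl compound.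

Two bonds form: C1-C6 forms between a methylene end of the diene and the thiocarbonyl carbon, and C3-S2 forms between the second methylene end and sulfur. C6-S2 drops to a single bond. C1-C4 and C9-C3 each drop to a single bond, and C4-C9 rises to a double bond, with the bromine on C9. The new ring in `CC1(C)CC(C)(C)[C:6]12[CH2:1][CH:4]=[C:9](Br)[CH2:3][S:2]2` has six members: C6, C1, C4, C9, C3 and S2. C6 now bears S2 and C1 beside its two ring neighbours, and it is the spiro atom shared with the four-membered ring.

The two barriers told here count from the separated molecules; in this class two molecules meet at the saddle point; all at B3LYP-D3(BJ)/def2-SVP, geometries and harmonic frequencies too, as ideal gases at 298.15 K and 1 atm each. A free energy of activation holds more than the electronic barrier: the changes in zero-point energy and thermal enthalpy, and the entropy change times minus the temperature. This step's correction, +15.3 kcal/mol, is the barrier in free energy, 28.8 kcal/mol, less the electronic barrier, 13.5 kcal/mol. By itself the entropy term is +14.5 kcal/mol: two molecules that moved freely are one unit at the saddle point, and that motion is now vibration. 148 of this class's steps give a median correction of +14.7 kcal/mol; their middle four fifths span +13.8 kcal/mol to +15.8 kcal/mol; the step told here lies inside that range. Add 14.7 kcal/mol to a further step's electronic barrier to estimate its barrier in free energy; of the class's counted steps at least four in five lay within the margin, 1.1 kcal/mol. Tried on this step: 13.5 kcal/mol and 14.7 kcal/mol add up to 28.2 kcal/mol; the calculation gives 28.8 kcal/mol: 0.6 kcal/mol off, inside the margin.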